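`C/[C:4](C(=O)O)=[C:1](/[OH:3])[CH:6]=O`

I start with the ring. Three atoms carry the whole event: C1, C4 and C6. At the transition state the reacting atoms form a ring of three atoms, and every bond I have to watch touches it.

Now the structures. The reactant is `C/[C:4](C(=O)O)=[C:1](/[OH:3])[CH:6]=O`. C4 bears a methyl group and a carboxylic acid group. C1 bears the hydroxyl oxygen O3 and the formyl carbon C6. C1 and C4 are drawn with a double bond between them. The product is `[H]/[O+:3]=[C-:1]\[C:4](C)(C(=O)O)[CH:6]=O`. There C6 sits on C4, which now has four carbon neighbours. C1 keeps only C4 and O3, and it is drawn with a negative formal charge beside a positive one on O3.

I commit to the bookkeeping. C4-C6 forms. C1-C6 breaks. The formyl group walks from one carbon to its neighbour. C1-C4 drops to a single bond. C1-O3 rises to a double bond. One bond made, one bond lost, and two that change their order.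

What is open? Where along the way does the transition state lie? How far have the two bonds to C6 come at that point? How high is the barrier? How does the molecule stand at the end of the stretch?

I need two conventions in place. For the energies, what follows is electronic energy at B3LYP-D3(BJ)/def2-SVP in the gas phase wherever nothing else is named, with each barrier counted from the minimum at the reactant end of the path. For the bonding, the bond orders are of Wiberg's kind, in the IAO basis.

Now I walk. I stop at a point on the reactant side and look at C6 and its two partners. 24% into the stretch of the path in which the bonds change, the electronic energy at B3LYP-D3(BJ)/def2-SVP in the gas phase stands at 46.4 kcal/mol above the minimum at the reactant end of the path; C4-C6 is 2.07 Å long (bond order 0.17), C1-C6 is 1.54 Å long (0.93).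

Next I want the saddle point itself, so I ask for its place on the way. In the calculation, the transition state lies at 67% of the stretch of the path in which the bonds change. On the position, judged by how far the bond changes have come, the transition state is late.

Do the two bonds to C6 change as a pair there? At the top, C4-C6 and C1-C6 are about equally far along at the transition state. Each bond also has its own midpoint. C4-C6 reaches half of its change at 57% of the stretch of the path in which the bonds change. C1-C6 reaches half of its change at 61% of that stretch. As for the shape of the whole way, the path has a single stage.

Now the height. The migration of the formyl group has a barrier in electronic energy above the minimum at the reactant end of the path at B3LYP-D3(BJ)/def2-SVP in the gas phase that comes to 66.0 kcal/mol. A second treatment on the same geometries yields a barrier in electronic energy above the minimum at the reactant end of the path at ωB97M-V/def2-TZVP//B3LYP-D3(BJ)/def2-SVP in the gas phase that comes to 62.8 kcal/mol.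

One stop remains. I go to the product end of the stretch and look once again at C6, at the carbon it has joined and at the carbon it has left. 100% into the stretch of the path in which the bonds change, the electronic energy at B3LYP-D3(BJ)/def2-SVP in the gas phase stands at 60.4 kcal/mol above the minimum at the reactant end of the path; C4-C6 is 1.57 Å long (bond order 0.87), C1-C6 is 2.26 Å long (0.06).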